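`CN(C)C(=O)c1ccc(-[n:4]2[n:6][n:9][c:2](C)[n:5]2)cc1`

Let us look at what the drawing gives us. The ring has five atoms, four nitrogens and one carbon. C2 carries a methyl group. N4 carries a benzene ring, and the dimethylamide group sits para to that nitrogen on the benzene ring. N5 lies between C2 and N4, and N6 and N9 make up the other side of the ring. Here is the step as we draw it: `CN(C)C(=O)c1ccc(-[n:4]2[n:6][n:9][c:2](C)[n:5]2)cc1>>CN(C)C(=O)c1ccc([N-:4][N+:5]#[C:2]C)cc1.[N:9]#[N:6]`. The step drawn here, read from left to right, is a loss of dinitrogen from a 2,5-disubstituted tetrazole to a nitrile imine. The C2-N9 and N4-N6 bonds break, N6 and N9 leave as dinitrogen, and N4, N5 and C2 remain as the chain that holds the aryl group at one end and the methyl group at the other.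

What should this cost? The forecaster reasoned that the ring would give up its aromatic stabilization on the way, and that this would be the main cost of the climb. The forecaster expected neither the aryl group on N4 nor the methyl group on C2 to change the picture much. The forecaster reasoned that the strong triple bond of dinitrogen would be outweighed by the lost ring and the new high-energy dipole. The products should lie clearly above the reactant.

We now need a convention: barriers are counted from the reactant at its lowest located minimum; unless something else is named they are given in electronic energy, in the gas phase, at ωB97M-V/def2-TZVP//B3LYP-D3(BJ)/def2-SVP. For this ring opening, the calculation gives a barrier of 46.1 kcal/mol in electronic energy above the reactant at its lowest located minimum at ωB97M-V/def2-TZVP//B3LYP-D3(BJ)/def2-SVP in the gas phase. The blind forecast of 40.0 kcal/mol for the barrier in electronic energy above the reactant at its lowest located minimum at ωB97M-V/def2-TZVP//B3LYP-D3(BJ)/def2-SVP in the gas phase was 6.1 kcal/mol too low.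

Now we walk through the kinds of energy at the same saddle point. Zero-point energy brings us to a barrier of 42.6 kcal/mol in electronic energy with zero-point energy above the reactant at its lowest located minimum at ωB97M-V/def2-TZVP//B3LYP-D3(BJ)/def2-SVP in the gas phase. The next entry on our board is a barrier of 43.2 kcal/mol in enthalpy above the reactant at its lowest located minimum at ωB97M-V/def2-TZVP//B3LYP-D3(BJ)/def2-SVP in the gas phase. Then comes a barrier of 42.0 kcal/mol in free energy (harmonic, 1 atm) above the reactant at its lowest located minimum at ωB97M-V/def2-TZVP//B3LYP-D3(BJ)/def2-SVP in the gas phase. One refinement on that line is a barrier of 42.0 kcal/mol in free energy (low modes after Grimme, 1 atm) above the reactant at its lowest located minimum at ωB97M-V/def2-TZVP//B3LYP-D3(BJ)/def2-SVP in the gas phase. The standard state of a free energy is the agreed concentration or pressure at which every species is taken to stand. On the reference side we then have a barrier of 42.0 kcal/mol in free energy (low modes after Grimme, 1 M) above the reactant at its lowest located minimum at ωB97M-V/def2-TZVP//B3LYP-D3(BJ)/def2-SVP in the gas phase.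

Where does the step lead? The path ends with a reaction energy of 17.5 kcal/mol in electronic energy between the minima at the two ends of the path at B3LYP-D3(BJ)/def2-SVP in the gas phase. Beside it stands a reaction energy of 19.3 kcal/mol in electronic energy between the minima at the two ends of the path at ωB97M-V/def2-TZVP//B3LYP-D3(BJ)/def2-SVP in the gas phase. We close on a reaction energy of 21.6 kcal/mol in electronic energy between the separate, relaxed molecules of the two sides at ωB97M-V/def2-TZVP//B3LYP-D3(BJ)/def2-SVP in the gas phase. The blind forecast of 22.0 kcal/mol for the reaction energy in electronic energy between the separate, relaxed molecules of the two sides at ωB97M-V/def2-TZVP//B3LYP-D3(BJ)/def2-SVP in the gas phase was 0.4 kcal/mol too high, which counts as a hit.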